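`C[C:1]1(C)[O:2][CH:9]=[C:4]1C(=O)C(F)(F)F`

Two methyl groups sit on C1, a trifluoroacetyl group sits on C4, and C9 carries one hydrogen in the reaction `C[C:1]1(C)[O:2][CH:9]=[C:4]1C(=O)C(F)(F)F>>C[C:1](C)=[C:4](C(=O)C(F)(F)F)[CH:9]=[O:2]`. The starting material is a small unsaturated ring of four atoms, one oxygen and three carbons. C1 has no hydrogen of its own: its four bonds go to the two methyl groups, to O2 and to C4. O2 links C1 to C9, and a double bond joins C9 to C4. The trifluoroacetyl group is a ketone carbonyl carrying a trifluoromethyl group, and its carbonyl carbon is bonded straight to C4. One bond breaks in this step, and that opens the ring: O2-C1 breaks. O2-C9 rises to a double bond, C4-C1 rises to a double bond, and C9-C4 drops to a single bond. The product is an open chain in which C9 is an aldehyde carbon and C1 and C4 are the two ends of a new alkene, with C4 bearing both the aldehyde and the ketone. 58 reactions that we have computed ourselves make up a card (a summary in numbers, counted over reactions of one class) of this reaction's class: each is, as drawn, a four-electron ring opening of a 2H-oxete; these reactions all start from 2H-oxete, 3-methyl-2H-oxete, or a 2,2-dimethyl-2H-oxete with a group at position 3. A barrier counts from the minimum at the reactant end of the path; all energies are electronic, at ωB97M-V/def2-TZVP//B3LYP-D3(BJ)/def2-SVP in the gas phase. From 25.6 kcal/mol to 30.1 kcal/mol run the middle eight tenths of the card's barriers; the median of all is 27.9 kcal/mol. Estimating each member by the median of all the others gives a mean absolute error of 1.4 kcal/mol, and 76% of the members come out within two kcal/mol. For this reaction, left out of the count, the card says 28.0 kcal/mol. The calculation on this reaction itself puts the barrier at 22.4 kcal/mol. Against the card's middle eight tenths this barrier lies under the span's lower end. The estimate stands 5.6 kcal/mol too high, which is larger than the 1.4 kcal/mol that the card errs by on the mean. At the saddle point, for O2-C1 the card's middle eight tenths run from 2.06 Å to 2.12 Å, the card's estimate is 2.09 Å, the calculated length 2.14 Å.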